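In `CC[C:5]#[N+:4][CH2-:7]` an ethyl group sits on C5, at one end of a chain of three atoms, C5, N4 and C7, and the other end, C7, is a methylene carbon with two hydrogens and nothing else besides N4. C5 is triple-bonded to N4, N4 carries a formal positive charge and C7 a formal negative charge, and the molecule as a whole is neutral. In `C[C:1]#[C:9]c1cc(F)cc(F)c1` a methyl group sits on C1 and a phenyl ring sits on C9, with C1 and C9 joined by a triple bond, so this molecule is an alkyne with a substituent on each end. The phenyl ring carries two fluorines, each meta to the ring carbon attached to C9. The two molecules join end to end. C5-C1 forms between the ethyl-bearing end of the chain and the methyl-bearing alkyne carbon, and C7-C9 forms between the methylene end and the aryl-bearing alkyne carbon; no bond breaks as drawn. In the same step C1-C9 drops to a double bond, the triple bond at C5 becomes a double bond to N4, and the formal charges on N4 and C7 are gone. The product `CC[C:5]1=[N:4][CH2:7][C:9](c2cc(F)cc(F)c2)=[C:1]1C` has a new five-membered ring with one nitrogen in it. Of this reaction's class 30 reactions are computed by us and summarised on a card (the numbers of one class's reactions, counted together); each is, as drawn, a 1,3-dipolar cycloaddition of a nitrile ylide to an alkyne; these reactions all pair a nitrile ylide with a disubstituted alkyne. The level is ωB97M-V/def2-TZVP//B3LYP-D3(BJ)/def2-SVP in the gas phase, the energies are electronic, and a barrier counts from the complex of the two partners. The card's median barrier is 13.1 kcal/mol, and eight of ten of its barriers lie between 10.8 kcal/mol and 16.2 kcal/mol. With each member left out in turn, the median of the others misses its barrier by 1.7 kcal/mol on the mean and comes within two kcal/mol for 70% of them. For this reaction, left out of the count, the card says 13.2 kcal/mol. This reaction's barrier from the calculation itself is 13.1 kcal/mol. Of the card's barriers eight in ten fill a range, and this one lies inside it. The estimate is 0.1 kcal/mol too high; this miss is smaller than the card's mean error, 1.7 kcal/mol. At the saddle point, for C5-C1 the card's middle eight tenths run from 2.33 Å to 2.51 Å, the card's estimate is 2.45 Å, the calculated length 2.34 Å; for C7-C9 the card's middle eight tenths run from 2.42 Å to 2.63 Å, the card's estimate is 2.49 Å, the calculated length 2.63 Å. C7-C9 is the longer of the two forming bonds in the card's estimate and in the calculation alike.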